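The 4-pyridyl member: `C[Si](C)(C)[C@@H:7]1[C:3](=O)[CH:2]=[C:1]1c1ccncc1>>C[Si](C)(C)/[CH:7]=[C:1](\c1ccncc1)[CH:2]=[C:3]=O`

The methoxymethyl member: `COC[C:1]1=[CH:2][C:3](=O)[C@@H:7]1[Si](C)(C)C>>COC/[C:1]([CH:2]=[C:3]=O)=[CH:7]\[Si](C)(C)C`

One class holds both reactions shown: taken from left to right as drawn, either one is an electrocyclic ring opening of a cyclobutenone to a vinylketene.

Single change between the two structures: the group on C1, a 4-pyridyl ring in the 4-pyridyl member and a methoxymethyl chain in the methoxymethyl member.

Left-hand side, in both members: a four-membered ring made of carbon alone, with a ketone carbon as one of its corners. By label, C1 is double-bonded to C2, C2 is single-bonded to C3, the ketone carbon, and C7 is bonded to both C3 and C1. C7 also carries the trimethylsilyl group.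

Right-hand side: an open chain of C7, C1, C2 and C3, with the ring gone and the oxygen on C3 at the ketene end.

C3-C7 breaks. No new pair of atoms is joined. C1-C7 rises to a double bond, C3-C2 rises to a double bond, and C2-C1 drops to a single bond.

Where the group stands: directly on C1 on both sides, so on an atom whose bonds change. C1 is bonded to C7, an end of the broken bond. In the 4-pyridyl member, the atom attached to C1 is the pyridine carbon across the ring from the nitrogen. In the methoxymethyl member, it is a methylene carbon, with the ether oxygen next to that carbon and the methyl group on the oxygen.

Either member's reaction energy is a difference between the reactant and the product, each at its lowest located minimum: right-hand side less left-hand side; lower means further towards the negative; at 1.0 kcal/mol or less apart, two reaction energies are too close to call; neither the kind of energy nor the level changes: each number is an electronic reaction energy at B3LYP-D3(BJ)/def2-SVP; the structures of reactants and products were optimised once, in the gas phase, and both media use them.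

The reaction energies in the gas phase are 0.4 kcal/mol (the 4-pyridyl member) and -3.8 kcal/mol (the methoxymethyl member); the methoxymethyl member's reaction energy is the lower of the two, by 4.2 kcal/mol.

The 4-pyridyl member's reaction energy in a conductor-like polarizable continuum model of acetonitrile amounts to 2.4 kcal/mol, the methoxymethyl member's to -2.0 kcal/mol; the methoxymethyl member's reaction energy is the lower of the two, by 4.4 kcal/mol.

The methoxymethyl member's reaction energy less the 4-pyridyl member's equals the energy of an exchange on paper, in which the methoxymethyl member's reaction runs forwards and the 4-pyridyl member's backwards.

On going from the gas phase to the conductor-like model of acetonitrile the reaction energy of the 4-pyridyl member shifts by +2.0 kcal/mol, the one of the methoxymethyl member by +1.8 kcal/mol; the difference reads -4.2 kcal/mol in the gas phase and -4.4 kcal/mol in the conductor-like model of acetonitrile and so changes by 0.2 kcal/mol.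

In this class, where 275 pairs of 256 reactions are counted, signs aside, the median is 1.8 kcal/mol for a reaction energy's shift and 0.5 kcal/mol for a difference's change, and 1.0 kcal/mol bounds the change in eight pairs out of ten; of 198 pairs with a lower member in the gas phase, that member is still the lower in the conductor-like model of acetonitrile in 184, the other one in none, and the call is too close in 14; this pair was itself counted.

In the case of one more pair from this class, the difference in the conductor-like model of acetonitrile can be put equal to the one in the gas phase, a rule that is off by 1.0 kcal/mol or less eight times out of ten; of the 198 ranked pairs the ranking survives in 184; single reaction energies are shifted at least twice as much, 1.8 kcal/mol against 0.5 kcal/mol in the median; what is measured is the change of medium, not the error of the continuum model.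

This pair's own difference changes by 0.2 kcal/mol between the two settings, within the rule's 1.0 kcal/mol; the methoxymethyl member stays the lower member, in the gas phase and in the conductor-like model of acetonitrile.

How often such an estimate holds was counted on some computed cases of the class; for further cases it may hold less often.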